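I start with what is drawn. The reactant is `C[C@]12C[C@H:8]1[CH2:7][O:4]2`. A three-membered carbon ring and a four-membered ring with O4 in it share one bond. One end of that shared bond is a carbon with a methyl group and O4 on it. The other end is C8, which carries one hydrogen. C7 sits in the four-membered ring between C8 and O4 and carries H7 and one further hydrogen.

Now the product, `CC1([O+:4]=[CH-:7])C[CH2:8]1`. The three-membered ring is still there, with the methyl group and O4 on the same carbon. The four-membered ring is gone. C8-C7 breaks. C7-H7 breaks. C8-H7 forms. So C8 becomes a methylene group. C7 keeps one hydrogen and is held by O4 alone, drawn with a negative formal charge beside a positive one on O4. The three reacting atoms C7, C8 and H7 make a three-membered ring at the transition state.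

What would one expect from this alone? The forecaster reasoned that making such a divalent carbon from a closed-shell ether should cost much energy, and that the barrier would have to exceed that cost. It reasoned that the reverse reaction should run over a small barrier, so the saddle would sit close above the product. The forecaster concluded that the transition state should look like the product and be late. On the sequence, the forecaster pictured the carbon-carbon bond stretching first, with the hydrogen expected to move only afterwards. Within the hydrogen shift, the forecaster thought that C7-H7 would loosen before C8-H7 formed. The forecaster inferred that the path should therefore run in two stages.

Now I walk the path. I fix two conventions. For the energies, what follows is electronic energy at B3LYP-D3(BJ)/def2-SVP in the gas phase wherever nothing else is named, with each barrier counted from the minimum at the reactant end of the path. For the bonds, bond orders are Wiberg bond orders in the IAO basis.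

I look at the triangle near the reactant end. Where does H7 stand, and how long is the ring bond? The calculation finds that 8% into the stretch of the path in which the bonds change, the electronic energy at B3LYP-D3(BJ)/def2-SVP in the gas phase stands at 65.9 kcal/mol above the minimum at the reactant end of the path; C8-H7 is 1.75 Å long (bond order 0.06), C7-H7 is 1.11 Å long (0.87), C8-C7 is 1.94 Å long (0.88).

Next question: where is the top? In the calculation, the transition state comes at 36% of the stretch of the path in which the bonds change. On that placement, the blind forecast that the transition state would be late does not hold: judged by how far the bond changes have come, the transition state is central.

How high is it? The calculation gives an 84.6 kcal/mol barrier in electronic energy above the minimum at the reactant end of the path at B3LYP-D3(BJ)/def2-SVP in the gas phase. On the same geometries, the second level gives an 84.6 kcal/mol barrier in electronic energy above the minimum at the reactant end of the path at ωB97M-V/def2-TZVP//B3LYP-D3(BJ)/def2-SVP in the gas phase. As for the height, the blind forecast of 48.0 kcal/mol for the barrier in electronic energy above the minimum at the reactant end of the path at B3LYP-D3(BJ)/def2-SVP in the gas phase came out 36.6 kcal/mol too low.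

Then I go past the top and look at the same three bonds again. Where is H7 now, and what is left between C8 and C7? The calculation finds that 75% into the stretch of the path in which the bonds change, the electronic energy at B3LYP-D3(BJ)/def2-SVP in the gas phase stands at 76.6 kcal/mol above the minimum at the reactant end of the path; C8-H7 is 1.10 Å long (bond order 0.83), C7-H7 is 1.77 Å long (0.10), C8-C7 is 2.25 Å long (0.17).

Now the sequence. I take each bond's own marker. For the new bond to hydrogen, C8-H7 reaches half of its change at 38% of the stretch of the path in which the bonds change. For the old one, C7-H7 reaches half of its change at 36% of that stretch. For the ring bond, C8-C7 reaches half of its change at 39% of that stretch.

On the hydrogen's two bonds: the blind forecast that C7-H7 would change before C8-H7 along the path stays open: the calculation does not settle it. On the shape of the path: the forecast that the path would run in two stages does not hold: along the path the bonds change in one stage.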